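`CO[C:5](=O)[C@@:3]1(C)[CH:9]=[CH:2][CH:6]=[C:7]1[N+](=O)[O-]`

How much does it matter for this shift of an ester group around a five-membered ring whether the group on C7 is nitro or methoxy?

Start with the drawing. Here is the nitro member as a reaction: `CO[C:5](=O)[C@@:3]1(C)[CH:9]=[CH:2][CH:6]=[C:7]1[N+](=O)[O-]>>CO[C:5](=O)[C@@H:9]1[C:3](C)=[C:7]([N+](=O)[O-])[CH:6]=[CH:2]1`. The methoxy member starts from `CO[C:5](=O)[C@:3]1(C)[CH:9]=[CH:2][CH:6]=[C:7]1OC` and differs in that one group alone, apart from being drawn with the opposite hand at C3. The hand is arbitrary, as either enantiomer of each member can undergo the same shift. In both, C3 carries a methyl group and the ester group, whose carbonyl carbon is C5. C3 has two ring neighbours, C9 and C7. C9 bears only a hydrogen, while C7 bears the group that varies. The drawing asks that C5-C3 breaks and C5-C9 forms, so the ester group moves to the neighbouring ring carbon. C3-C7 and C2-C6 rise to double bonds, and C6-C7 and C2-C9 drop to single bonds. The varied group therefore sits next to C3, an atom that loses a bond, and on an atom that neither gains nor loses one.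

The forecaster reasoned that the ring would carry some negative charge at the saddle point. A group on C7 that can accept electron density should stabilise that transition state, and one that pushes density into the ring should destabilise it. The forecaster judged the nitro group a strong acceptor that would lower the barrier, and it judged the methoxy group a donor that would raise it somewhat. The forecaster concluded that the nitro barrier would be the lower one, and it guessed how wide the gap would be.

Unless something else is named, barriers are counted from the reactant at its lowest located minimum and given in electronic energy, in the gas phase, at ωB97M-V/def2-TZVP//B3LYP-D3(BJ)/def2-SVP. The blind forecast that the nitro member would have the lower barrier holds: the barrier in electronic energy above the reactant at its lowest located minimum at ωB97M-V/def2-TZVP//B3LYP-D3(BJ)/def2-SVP in the gas phase for the nitro member, 30.5 kcal/mol, is lower than that for the methoxy member, 33.0 kcal/mol. On the size of the gap, the blind forecast of 3.0 kcal/mol for the gap by which the nitro member would lie below the other, both barriers taken in electronic energy above the reactant at its lowest located minimum at ωB97M-V/def2-TZVP//B3LYP-D3(BJ)/def2-SVP in the gas phase, came out 0.5 kcal/mol too large, which counts as a hit. In the calculation, the barrier in electronic energy above the reactant at its lowest located minimum at ωB97M-V/def2-TZVP//B3LYP-D3(BJ)/def2-SVP in the gas phase of the nitro member lies 2.5 kcal/mol below that of the methoxy member.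

Now look at each transition state. The charges are IAO charges and the bond orders are of Wiberg's kind, in the IAO basis, at B3LYP-D3(BJ)/def2-SVP. The varied group stands on C7, right beside C3. The next bond to ask about is C5-C3. The share of its change in bond order that C5-C3 has made at the transition state of the methoxy member, 49%, is smaller than that at the transition state of the nitro member, 57%. Turning to the bond that forms, the share of its change in bond order that C5-C9 has made at the transition state of the nitro member, 42%, is smaller than that at the transition state of the methoxy member, 52%. At the transition state of the methoxy member, C5-C9 and C5-C3 are about equally far along. Along the path as a whole, the transition state is central in both members. At the far end of the step, the reaction energy in electronic energy between the reactant and the product, each at its lowest located minimum at ωB97M-V/def2-TZVP//B3LYP-D3(BJ)/def2-SVP in the gas phase for the nitro member, -0.6 kcal/mol, is lower than that for the methoxy member, 0.9 kcal/mol.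

Charges come next, starting with the carbon that travels: the charge on C5 at the transition state of the methoxy member, 0.51 e, and that at the transition state of the nitro member, 0.52 e, are about the same. At the atom it leaves, the charge on C3 at the transition state of the methoxy member, -0.02 e, is more negative than that at the transition state of the nitro member, 0.03 e. At the atom it reaches, the charge on C9 at the transition state of the methoxy member, -0.17 e, is more negative than that at the transition state of the nitro member, -0.12 e.

Which way does the charge on C9 go with the barrier in this pair?

In this pair the lower barrier in electronic energy above the reactant at its lowest located minimum at ωB97M-V/def2-TZVP//B3LYP-D3(BJ)/def2-SVP in the gas phase goes with the less negative charge on C9 at the transition state.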